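`O=[C:4]=[CH:8]F.COC(=O)OC[CH:1]=[O:3]`

The question is what happens to the barrier of the cycloaddition of a ketene with the aldehyde `COC(=O)OC[CH:1]=[O:3]` when the fluoro group on C8 is exchanged for an isopropyl group. As drawn, the two ketenes are `O=[C:4]=[CH:8]F` and `CC(C)[CH:8]=[C:4]=O`. Each has C8 at its end and C4 in the middle, and C4 carries the ketene oxygen. The varied group sits directly on C8, an atom that gains a bond. The aldehyde brings C1 and O3, and C1 carries the side chain with the carbonate. Two bonds form, C8-C1 and C4-O3. C8-C4 drops to a single bond, and C1-O3 drops to a single bond. The drawn product of each member holds a four-membered ring.

The forecaster reasoned that fluorine would pull electron density from the ketene and make C4 a better acceptor for O3. It reasoned that fluorine would also stabilise negative charge gathering on C8. The forecaster expected the isopropyl group to make C4 less electrophilic and to destabilise negative charge on C8. It argued that this branched group would stand in the way of the second bond, and it thought fluorine too small to do so. The forecaster concluded that the fluoro member would have the lower barrier and guessed a size for the gap.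

What follows is electronic energy at ωB97M-V/def2-TZVP on geometries from B3LYP-D3(BJ)/def2-SVP in the gas phase wherever nothing else is named, with each barrier counted from the separated molecules. The blind forecast that the fluoro member would have the lower barrier holds: the barrier in electronic energy above the separated molecules at ωB97M-V/def2-TZVP//B3LYP-D3(BJ)/def2-SVP in the gas phase for the isopropyl member, 21.4 kcal/mol, is higher than that for the fluoro member, 12.1 kcal/mol. As for the size of the gap, the blind forecast of 5.0 kcal/mol for the gap by which the fluoro member would lie below the other, both barriers taken in electronic energy above the separated molecules at ωB97M-V/def2-TZVP//B3LYP-D3(BJ)/def2-SVP in the gas phase, came out 4.3 kcal/mol too small. In the calculation, read from one member to the other, the barrier in electronic energy above the separated molecules at ωB97M-V/def2-TZVP//B3LYP-D3(BJ)/def2-SVP in the gas phase of the isopropyl member lies 9.3 kcal/mol above that of the fluoro member.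

The next thing to examine is each member's transition state, one forming bond at a time. By bond order is meant the Wiberg bond order in the IAO basis, by charge the IAO charge, at B3LYP-D3(BJ)/def2-SVP. The varied group stands on C8. The bond to ask about now is C8-C1. In the optimised structures, C8-C1 at the transition state of the isopropyl member, 2.27 Å, is shorter than that bond at the transition state of the fluoro member, 2.37 Å. The other forming bond is C4-O3. The two members are about the same in the C4-O3 distance and the charge on C1, all at the transition state. How evenly do the two new bonds come along in the isopropyl member? C4-O3 and C8-C1 are about equally far along at the transition state of the isopropyl member. On the position along the path, the transition state is early in both members.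

The charges on the reacting atoms come now. On the ketene carbon that bears the varied group, the charge on C8 at the transition state of the fluoro member, -0.04 e, is more positive than that at the transition state of the isopropyl member, -0.30 e. At its neighbour in the ketene, the charge on C4 at the transition state of the isopropyl member, 0.46 e, is more positive than that at the transition state of the fluoro member, 0.42 e. At the aldehyde oxygen, the charge on O3 at the transition state of the fluoro member, -0.38 e, is more positive than that at the transition state of the isopropyl member, -0.42 e.

Where the step ends, in the ring product of each member, the reaction energy in electronic energy between the separate, relaxed molecules of the two sides at ωB97M-V/def2-TZVP//B3LYP-D3(BJ)/def2-SVP in the gas phase for the isopropyl member, -37.7 kcal/mol, is higher than that for the fluoro member, -46.0 kcal/mol. Turning back to the barriers, the barrier in electronic energy above the separated molecules at B3LYP-D3(BJ)/def2-SVP in the gas phase for the fluoro member, 7.6 kcal/mol, is lower than that for the isopropyl member, 16.9 kcal/mol. Does the C8-C1 distance at the transition state go along with the barrier here?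

In this pair the lower barrier in electronic energy above the separated molecules at ωB97M-V/def2-TZVP//B3LYP-D3(BJ)/def2-SVP in the gas phase goes with the longer C8-C1 distance at the transition state.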